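A: On seeing `O=[CH:6][C:3]1([CH:9]=[O:4])CC1` beside `O=[CH:6][O:4][CH:9]=[C:3]1CC1`, the forecaster thought of a formyl group moving from carbon to oxygen. C6 is that formyl carbon. It leaves the quaternary ring carbon C3 and ends up on O4, the oxygen of the other aldehyde.

B: Which bonds does that involve, read off the drawings alone?

A: O4-C6 forms and C3-C6 breaks. C9-C3 rises to a double bond, and O4-C9 drops to a single bond. The reacting atoms C3, C6, O4 and C9 make a ring of four at the transition state.

B: What did the forecaster make of a ring that small?

A: The forecaster pictured C6 bridging C3 and O4 at once. It reasoned that the old bond would have to be given up while the new one offered poor orbital overlap in return. The forecaster judged that the cyclopropane carbon would stabilise a developing charge poorly. It thought that the lone pair on O4 might give the new bond some direction. The forecaster held that no accelerating substituent was at hand, so it expected a demanding climb.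

B: And the position of the saddle point?

A: The forecaster assumed that the driving force would be slight, so it expected a central transition state. From that it guessed that both bonds to C6 would be stretched in roughly equal measure.

B: Then the geometry. How long are the two bonds to C6?

A: The calculation gives 1.69 Å for O4-C6 and 2.02 Å for C3-C6 at the transition state. For reference, it gives a C3-C6 distance of 1.50 Å at the reactant end of the path, and for the new bond an O4-C6 distance of 1.36 Å at the product end of the path.

B: Lengths are one gauge. What do the bond orders say?

A: A convention is needed for that: by bond order is meant the Wiberg bond order in the IAO basis, by charge the IAO charge, at B3LYP-D3(BJ)/def2-SVP. On that footing the calculation gives an O4-C6 bond order of 0.56 at the transition state and a C3-C6 bond order of 0.42. As for the way covered, O4-C6 has covered 53% of the way to its product bond order, and C3-C6 has covered 59% of the way to its product bond order.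

B: And the two bonds that only change order?

A: The calculation finds a C9-C3 bond order of 1.37 and an O4-C9 bond order of 1.40. The whole set yields a synchronicity of 0.94 at the transition state, and the path has a single stage.

B: The forecaster worried about charge on the ring carbon. What does C3 carry?

A: The calculation puts C3 with a charge of -0.09 e at the reactant end of the path, and then C3 with a charge of -0.18 e at the transition state. The migrating carbon goes from C6 with a charge of 0.26 e at the reactant end of the path to C6 with a charge of 0.33 e at the transition state.

B: Now the energy. How is it counted?

A: The convention is this: unless something else is named, an energy here is an electronic energy at M06-2X/def2-TZVP on geometries from B3LYP-D3(BJ)/def2-SVP in the gas phase, and a barrier is counted from the minimum at the reactant end of the path. The calculation gives a barrier of 60.2 kcal/mol in electronic energy above the minimum at the reactant end of the path at M06-2X/def2-TZVP//B3LYP-D3(BJ)/def2-SVP in the gas phase.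

B: And across the whole step?

A: It gives a reaction energy of 17.0 kcal/mol in electronic energy between the minima at the two ends of the path at M06-2X/def2-TZVP//B3LYP-D3(BJ)/def2-SVP in the gas phase. At this level, the step lies further uphill than the forecaster's guess of a slight driving force implied.

B: Then take the guesses one by one, starting with the height.

A: On the climb, the blind forecast of 45.0 kcal/mol for the barrier in electronic energy above the minimum at the reactant end of the path at M06-2X/def2-TZVP//B3LYP-D3(BJ)/def2-SVP in the gas phase came out 15.2 kcal/mol too low.

B: The place of the saddle point?

A: The average helps to locate it: the two forming and breaking bonds have made 56% of their change in bond order on average at the transition state. On that item, the blind forecast that the transition state would be central holds: the transition state is central.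

B: The bond to oxygen?

A: There, the blind forecast of 1.95 Å for O4-C6 at the transition state came out 0.26 Å too long.

B: And the bond to the ring carbon?

A: For that one, the forecast of 2.05 Å for C3-C6 came out 0.03 Å too long, which counts as a hit.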